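Question: for the reaction `[H]/[N:8]=[C:9](\C)[CH:3]=[C:2]=C.[CH4:1]>>C=[C:2](/[CH:3]=[C:9](/C)[NH2:8])[CH3:1]`, how does the path run from the two partners to the drawn product, and where on it does the transition state lie?

At the reactant end stand two partners, `[H]/[N:8]=[C:9](\C)[CH:3]=[C:2]=C` and `[CH4:1]`. One partner is an allene: C2 is its central carbon, with a double bond to C3 on one side and a double bond to a terminal methylene on the other. C3 carries one hydrogen and is joined by a single bond to C9. C9 bears a methyl group and a double bond to N8, and N8 carries a hydrogen of its own. The other partner is methane, with C1 as its carbon and H1 as the hydrogen that moves.

Laying the two ends of the drawing side by side gives the list of changes. C1-C2 forms, so the carbon of methane ends up as a methyl group on C2. N8-H1 forms and C1-H1 breaks, so H1 passes from carbon to nitrogen and C9 ends up with an amino group. Two bonds form and one breaks. C9-N8 drops to a single bond, C9-C3 rises to a double bond, and C2-C3 drops to a single bond. The terminal methylene keeps its double bond to C2. At the transition state the reacting atoms C1, H1, N8, C9, C3 and C2 form a ring of six atoms.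

Along the path these changes show in lengths and bond orders, and bond orders are Wiberg bond orders in the IAO basis. Three matters are open. Where on the path does the transition state lie? How high is it? Do C1-H1 and N8-H1 change together or one after the other?

What follows is electronic energy at B3LYP-D3(BJ)/def2-SVP in the gas phase wherever nothing else is named, with each barrier counted from the complex of the two partners. Now look at H1, between C1 and N8, and at the gap between C1 and C2. 25% into the stretch of the path in which the bonds change, the electronic energy at B3LYP-D3(BJ)/def2-SVP in the gas phase stands at 28.4 kcal/mol above the complex of the two partners; C1-C2 is 2.44 Å long (bond order 0.06), N8-H1 is 1.67 Å long (0.11), C1-H1 is 1.09 Å long (0.82).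

Next look for the top of the climb. The transition state comes at 45% of the stretch of the path in which the bonds change. The height of this point comes out as a 43.5 kcal/mol barrier in electronic energy above the complex of the two partners at B3LYP-D3(BJ)/def2-SVP in the gas phase. Beside it stands a 49.1 kcal/mol barrier in electronic energy above the complex of the two partners at ωB97M-V/def2-TZVP//B3LYP-D3(BJ)/def2-SVP in the gas phase. Judged by how far the bond changes have come, the transition state is central.

The third matter concerns the two bonds at H1. On this, along the path C1-H1 and N8-H1 change together. For the whole set of changes, along the path the bonds change in one stage. What of the new carbon-carbon bond at the transition state? At the transition state, N8-H1 is further along than C1-C2, and at the transition state, C1-C2 is less advanced than C1-H1.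

The next place to look is the closing part of the stretch, with the same three bonds once more. 97% into the stretch of the path in which the bonds change, the electronic energy at B3LYP-D3(BJ)/def2-SVP in the gas phase stands at 0.1 kcal/mol above the complex of the two partners; C1-C2 is 1.87 Å long (bond order 0.91), N8-H1 is 1.01 Å long (0.88), C1-H1 is 1.96 Å long (0.02). At 97% of that stretch the path is not yet at its end: the energy there lies 32.2 kcal/mol above the minimum at the product end of the path. The step as a whole has a reaction energy in electronic energy between the minima at the two ends of the path at B3LYP-D3(BJ)/def2-SVP in the gas phase that comes to -32.1 kcal/mol.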